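Groups first, read off the drawing: `COC(=O)[C:3](C#N)=[N+:5]=[N-:9].CCO[C:4]#[CH:8]>>CCO[C:4]1=[CH:8][N:9]=[N:5][C@:3]1(C#N)C(=O)OC`. C3 carries a methyl ester group and a cyano group, and it is the carbon end of the diazo chain C3, N5, N9; C4 of the partner carries an ethoxy group through its oxygen, and C8, the other alkyne carbon, carries one hydrogen. As drawn, from left to right, this step is a 1,3-dipolar cycloaddition of a diazo compound to an alkyne.

Now each molecule in turn. In the diazo compound C3 is double-bonded to N5 and N5 is double-bonded to N9, with a formal plus charge on N5 and a formal minus charge on the terminal N9. C3 has no hydrogen: its remaining two bonds go to the ester carbon and the cyano carbon. The partner is a terminal alkyne, with C4 and C8 joined by the triple bond and the ether oxygen on C4 leading to the ethyl group.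

Two bonds form, and the drawing pairs the ends. C3, the carbon with the ester and cyano groups, bonds to C4, the carbon with the ethoxy group: that is the new bond C3-C4. The terminal N9 bonds to C8, the carbon with the hydrogen: that is the new bond N9-C8. C3-N5 drops to a single bond, and C4-C8 drops to a double bond. Drawn, N5 and N9 are joined by a double bond on both sides of the arrow, and their formal charges are gone on the product side.

The product `CCO[C:4]1=[CH:8][N:9]=[N:5][C@:3]1(C#N)C(=O)OC` is new by its ring of five atoms: C3, C4, C8, N9 and N5. C3 now bears the ester group, the cyano group, C4 and N5, and is drawn as a stereocentre; C4 keeps the ethoxy group and C8 keeps its hydrogen.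

Both barriers are electronic energies in the gas phase, counted from the separated molecules, on geometries from B3LYP-D3(BJ)/def2-SVP. From M06-2X/def2-TZVP to ωB97M-V/def2-TZVP this step's barrier goes from 23.6 kcal/mol to 20.9 kcal/mol: by -2.7 kcal/mol. Eight of ten of the 226 steps of its class computed alike show a move between -2.4 kcal/mol and -1.4 kcal/mol, with a median of -1.9 kcal/mol: this step lies under the lower end of that span. What to allow for on a next step of this class computed alike: 0.5 kcal/mol around the barrier at M06-2X/def2-TZVP with the class's median added, as in eight of ten or more of these steps. Held against this step: the sum, 21.7 kcal/mol, lies 0.8 kcal/mol from the barrier at ωB97M-V/def2-TZVP, 20.9 kcal/mol: outside the allowance.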